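Start with what hangs on the reacting atoms in `C[C@H:6]([C:5](C1CC1)=[O:9])[Si:1](C)(C)C>>C/[CH:6]=[C:5](/C1CC1)[O:9][Si:1](C)(C)C`. As drawn, from left to right, this step is a 1,3-shift of a silyl group from carbon to oxygen. On the left sits a ketone: the carbonyl carbon C5 bears the oxygen O9, a cyclopropyl ring and C6. C6, the carbon next to the carbonyl, holds one hydrogen, a methyl group and the trimethylsilyl group, and it is a stereocentre with one configuration drawn. The silicon of that group, Si1, carries three methyl groups, and C6 is its fourth partner. O9 has C5 as its only partner. On the right sits a silyl enol ether, with the trimethylsilyl group on oxygen and a carbon-carbon double bond between the former carbonyl carbon and its neighbour. That double bond is drawn with one fixed geometry, the methyl group on C6 and O9 on the same side, and C6 is no longer a stereocentre. Si1-O9 is the new bond on the product side. Si1-C6 is gone. C5-O9 drops to a single bond, and C6-C5 rises to a double bond. The comparison is of electronic energies in the gas phase; each reaction energy is taken between the reactant and the product, each at its lowest located minimum; the two levels differ in how the energy is computed, not in the structures: the geometries are those of B3LYP-D3(BJ)/def2-SVP. This step's reaction energy is -7.1 kcal/mol at B3LYP-D3(BJ)/def2-SVP and -8.6 kcal/mol at ωB97M-V/def2-TZVP: the reaction energy shifts by -1.5 kcal/mol. Within the class, over 203 counted steps, the shift has a median of -1.8 kcal/mol, eight of ten from -2.6 kcal/mol to -0.4 kcal/mol; this step, one of those counted, lies inside that span. For a further step of this class, the estimate of the reaction energy at ωB97M-V/def2-TZVP is the value at B3LYP-D3(BJ)/def2-SVP less 1.8 kcal/mol, allowing 1.4 kcal/mol (how far that span reaches from its median); that margin is on the change of level alone. On this step: -7.1 kcal/mol less 1.8 kcal/mol gives -8.9 kcal/mol, where ωB97M-V/def2-TZVP gives -8.6 kcal/mol, 0.3 kcal/mol away, inside the margin.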